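`CC(C)C[c:4]1[n:6][n:7][n:1](-c2ccccc2)[n:5]1`

Note to self on the tetrazole step: read the ring atom by atom. The five-membered ring holds one carbon and four nitrogens. C4 carries an isobutyl group and is bonded to N5 and N6 in the ring. N1 carries the phenyl group and is bonded to N5 and N7. N5 stands between the two substituted atoms on one side, and the pair N6 and N7 bridges them on the other. The reaction as drawn: `CC(C)C[c:4]1[n:6][n:7][n:1](-c2ccccc2)[n:5]1>>CC(C)C[C:4]#[N+:5][N-:1]c1ccccc1.[N:6]#[N:7]`. The step drawn here, read from left to right, is a loss of dinitrogen from a 2,5-disubstituted tetrazole to a nitrile imine.

Reading the two sides, C4-N6 breaks and N1-N7 breaks, in the same step. N6 and N7 leave as dinitrogen. What remains is a chain of C4, N5 and N1, drawn with a triple bond between C4 and N5, a plus charge on N5 and a minus charge on N1, with the isobutyl group at one end and the phenyl group at the other.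

The saddle point and the minima on both sides were optimised at B3LYP-D3(BJ)/def2-SVP, in the gas phase; every other level here is a single point on those structures. What is open: how high is the barrier at each level? How far apart do the levels put it? And what does the energy between the two sides come to, level by level?

What follows is electronic energy at B3LYP-D3(BJ)/def2-SVP in the gas phase wherever nothing else is named, with each barrier counted from the reactant at its lowest located minimum. Shifts go down in my notes ahead of the barriers themselves. Taking the dispersion term on its own, at B3LYP-D3(BJ)/def2-SVP, in electronic energy, the D3(BJ) dispersion term moves the barrier, counted from the reactant at its lowest located minimum, by 0.1 kcal/mol, which counts as about the same. Turning to the basis sets, in electronic energy in the gas phase, the change from B3LYP-D3(BJ)/def2-SVP to B3LYP-D3(BJ)/6-31G(d)//B3LYP-D3(BJ)/def2-SVP moves the barrier, counted from the reactant at its lowest located minimum, by 0.6 kcal/mol, which counts as about the same. In the calculation, in electronic energy in the gas phase, the change from B3LYP-D3(BJ)/def2-SVP to B3LYP-D3(BJ)/def2-TZVP//B3LYP-D3(BJ)/def2-SVP lowers the barrier, counted from the reactant at its lowest located minimum, by 3.3 kcal/mol.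

Now the barriers, in the same order of levels. For the whole set, the barrier in electronic energy above the reactant at its lowest located minimum in the gas phase, always with the saddle point and the minima on both sides as optimised at B3LYP-D3(BJ)/def2-SVP, comes to 38.5 kcal/mol at B3LYP-D3(BJ)/def2-SVP, 38.6 kcal/mol at B3LYP/def2-SVP, 38.0 kcal/mol at B3LYP-D3(BJ)/6-31G(d) and 35.2 kcal/mol at B3LYP-D3(BJ)/def2-TZVP.

Next, the energy of the right side against the left. The geometry's own level gives a reaction energy in electronic energy between the separate, relaxed molecules of the two sides at B3LYP-D3(BJ)/def2-SVP in the gas phase that comes to 21.1 kcal/mol. Beside it I write a reaction energy in electronic energy between the separate, relaxed molecules of the two sides at B3LYP/def2-SVP//B3LYP-D3(BJ)/def2-SVP in the gas phase that comes to 17.7 kcal/mol. Then comes a reaction energy in electronic energy between the separate, relaxed molecules of the two sides at B3LYP-D3(BJ)/6-31G(d)//B3LYP-D3(BJ)/def2-SVP in the gas phase that comes to 22.3 kcal/mol. The note closes with a reaction energy in electronic energy between the separate, relaxed molecules of the two sides at B3LYP-D3(BJ)/def2-TZVP//B3LYP-D3(BJ)/def2-SVP in the gas phase that comes to 14.2 kcal/mol.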